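The bonds to break in `Fc1cccc([C@@H:8]2[CH2:6][C@@H:10]3[CH:9]=[CH:7][C@H:4]2[CH:3]=[CH:1]3)c1>>Fc1cccc([CH:8]=[CH2:6])c1.[cH:10]1[cH:9][cH:7][cH:4][cH:3][cH:1]1` are C10-C6 and C4-C8, and no bond has to be made between atoms that start apart.

The step drawn here, read from left to right, is a retro-Diels-Alder loss of an alkene from a bicyclooctadiene to an arene.

The reactant, `Fc1cccc([C@@H:8]2[CH2:6][C@H:10]3[CH:1]=[CH:3][C@@H:4]2[CH:7]=[CH:9]3)c1`, has two bridgehead carbons, C10 and C4, joined by three two-carbon bridges. One bridge runs through C6 and C8 and is saturated; the other two run through C9 and C7 and through C3 and C1, with C9-C7 and C3-C1 drawn as double bonds. C10 is bonded to C6, C9 and C1 and carries one hydrogen, and C4 is bonded to C8, C7 and C3 and also carries one hydrogen. C8 carries one hydrogen and a fluorophenyl ring, with the fluorine meta to the ring carbon attached to C8. C6 carries two hydrogens and no other substituent.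

On the product side, `[CH2:6]=[CH:8]c1cccc(F)c1` is a fluorostyrene: C8-C6 rises to a double bond, with C8 attached to the fluorophenyl ring and C6 as the methylene end. The other product, `[cH:10]1[cH:9][cH:7][cH:4][cH:3][cH:1]1`, is benzene, a six-membered ring. Its ring runs through C10, C9, C7, C4, C3 and C1. C9-C7 and C3-C1, drawn double in the reactant, are drawn in benzene exactly like C10-C9, C10-C1, C7-C4 and C4-C3, which are drawn single in the reactant.

The energies are electronic, in the gas phase; the two levels differ in how the energy is computed, not in the structures: the geometries are those of B3LYP-D3(BJ)/def2-SVP; a reaction energy is the difference between the separate, relaxed molecules of the two sides.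

For this step the calculation gives a reaction energy of -8.6 kcal/mol at B3LYP-D3(BJ)/def2-SVP and of -14.4 kcal/mol at B3LYP-D3(BJ)/def2-TZVP: the reaction energy shifts by -5.8 kcal/mol.

For this class (149 counted steps), the shift has its median at -6.1 kcal/mol; -6.6 kcal/mol to -5.8 kcal/mol holds eight of ten; among those counted, this step lies at the upper end of that span.

For a further step in this class, take 6.1 kcal/mol off its reaction energy at B3LYP-D3(BJ)/def2-SVP to estimate the one at B3LYP-D3(BJ)/def2-TZVP, usually to within 0.5 kcal/mol, as far as that span reaches from the median; it is the shift's spread that the margin measures: how near either level comes to the true value is another matter.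

Applied to this step, the rule turns -8.6 kcal/mol into -14.7 kcal/mol (less 6.1 kcal/mol); at B3LYP-D3(BJ)/def2-TZVP the calculation gives -14.4 kcal/mol; the two values lie 0.3 kcal/mol apart, inside the margin.

How often such an estimate holds was counted on some computed cases of the class; for further cases it may hold less often.

On the same geometries the more reliable ωB97M-V/def2-TZVP gives this step a reaction energy of -2.8 kcal/mol.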